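Both reactions use the same ketone, `O=C1CCC1`, and differ in the alcohol. In `FC(F)[CH2:9][OH:4].C1C[C:3](=[O:7])C1>>FC(F)[CH:9]=[O:4].C1C[CH:3]([OH:7])C1` the carbon C9 carries O4 and H9, and beside them a difluoromethyl group. In `c1coc([CH2:9][OH:4])n1.C1C[C:3](=[O:7])C1>>c1coc([CH:9]=[O:4])n1.C1C[CH:3]([OH:7])C1` the same carbon carries O4, H9 and an oxazol-2-yl group, joined through the ring carbon that lies between the ring oxygen and the ring nitrogen.

As drawn, H9 moves from C9 to C3 and H4 moves from O4 to O7. H9-C9 and O4-H4 break, while H9-C3 and H4-O7 form. C9-O4 rises to a double bond and C3-O7 drops to a single bond. The group that varies stands on C9, an atom that loses its bond to H9.

What should that group do to the barrier? The forecaster reasoned that C9 would lose electron density as the hydride departs. It reasoned that the difluoromethyl group would pull density from C9 and make the hydride harder to release. It thought that conjugation with C9 would let the oxazol-2-yl ring share the partial positive charge and lower the transition state. The forecaster concluded that the oxazol-2-yl member would have the lower barrier, and it guessed the size of the gap as well.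

The setting, unless another is named: electronic energy, ωB97M-V/def2-TZVP//B3LYP-D3(BJ)/def2-SVP, the gas phase, with a barrier measured from the separated molecules. The blind forecast that the oxazol-2-yl member would have the lower barrier holds: the barrier in electronic energy above the separated molecules at ωB97M-V/def2-TZVP//B3LYP-D3(BJ)/def2-SVP in the gas phase for the oxazol-2-yl member, 33.1 kcal/mol, is lower than that for the difluoromethyl member, 34.6 kcal/mol. As to the size of the gap, the blind forecast of 3.0 kcal/mol for the gap by which the oxazol-2-yl member would lie below the other, both barriers taken in electronic energy above the separated molecules at ωB97M-V/def2-TZVP//B3LYP-D3(BJ)/def2-SVP in the gas phase, came out 1.5 kcal/mol too large, which counts as a hit. Going from the difluoromethyl group to the oxazol-2-yl group on C9, the barrier in electronic energy above the separated molecules at ωB97M-V/def2-TZVP//B3LYP-D3(BJ)/def2-SVP in the gas phase of the oxazol-2-yl member lies 1.5 kcal/mol below that of the difluoromethyl member.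

What do the two transition states look like? Bond orders are Wiberg bond orders in the IAO basis, at B3LYP-D3(BJ)/def2-SVP. The transition state is central in both members. The group sits on C9, and H9 leaves from that atom. What, then, of H9-C9 and H9-C3? At the transition state of the difluoromethyl member, H9-C9 and H9-C3 are about equally far along. The two members are about the same in the mean share of their change in bond order that the four forming and breaking bonds have made, the share of its change in bond order that H9-C3 has made, the share of its change in bond order that H9-C9 has made and the synchronicity, all at the transition state.

H4 starts on O4, the neighbour of C9, and ends on O7. How far has O4-H4 come? The share of its change in bond order that O4-H4 has made at the transition state of the oxazol-2-yl member, 49%, is smaller than that at the transition state of the difluoromethyl member, 57%. For H4-O7, the share of its change in bond order that H4-O7 has made at the transition state of the oxazol-2-yl member, 49%, is smaller than that at the transition state of the difluoromethyl member, 57%. Each member can also be read on its own: at the transition state of the difluoromethyl member, H4-O7 and O4-H4 are about equally far along, and at the transition state of the oxazol-2-yl member, H9-C3, H4-O7, H9-C9 and O4-H4 are about equally far along.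

Where does the step end? The alcohols end as the aldehydes `O=CC(F)F` and `O=Cc1ncco1`, and the ketone ends as `OC1CCC1`. The reaction energy in electronic energy between the separate, relaxed molecules of the two sides at ωB97M-V/def2-TZVP//B3LYP-D3(BJ)/def2-SVP in the gas phase for the oxazol-2-yl member, 7.6 kcal/mol, is lower than that for the difluoromethyl member, 12.7 kcal/mol.

For the method that supplied the geometries, the barrier in electronic energy above the separated molecules at B3LYP-D3(BJ)/def2-SVP in the gas phase for the oxazol-2-yl member, 23.5 kcal/mol, is lower than that for the difluoromethyl member, 24.8 kcal/mol.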